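On the left of `N#Cc1cccc([C@:6]2(C(F)(F)F)[CH2:3][C:2](=O)[O:7]2)c1>>N#Cc1cccc([C:6](C(F)(F)F)=[CH2:3])c1.O=[C:2]=[O:7]`, C6 carries a trifluoromethyl group and a benzene ring with a cyano group in the meta position, and it is joined to the ring oxygen O7 and to the methylene carbon C3. Next to C3 sits C2, the carbonyl carbon, which holds its carbonyl oxygen and is bonded to O7. The ring drawn on the left has four members. On the right stand an alkene and carbon dioxide. The alkene holds C6 and C3, with the trifluoromethyl group and the benzene ring still on C6 and with C3 as a methylene end; carbon dioxide holds C2 and O7. The step drawn here, read from left to right, is a loss of carbon dioxide from a beta-lactone ([2+2] cycloreversion to an alkene).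

As drawn, two bonds break, C3-C2 and C6-O7. C6 and C3 stay bonded to each other on both sides of the arrow, and so do C2 and O7: these two pairs are what remains of the ring. C3-C6 rises to a double bond, and O7-C2 rises to a double bond. The drawing leaves three matters open: the order in which the two ring bonds give way, the place of the transition state on the path, and its height.

For what comes next, unless something else is named, an energy here is an electronic energy at B3LYP-D3(BJ)/def2-SVP in the gas phase, and a barrier is counted from the minimum at the reactant end of the path. Bond orders are Wiberg bond orders in the IAO basis and charges are IAO charges. The bonds to watch are C3-C2 and C6-O7. 1% into the stretch of the path in which the bonds change, the electronic energy at B3LYP-D3(BJ)/def2-SVP in the gas phase stands at 11.2 kcal/mol above the minimum at the reactant end of the path; C3-C2 is 1.51 Å long (bond order 0.94), C6-O7 is 1.62 Å long (0.81).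

Do the two ring bonds change together, or one after the other? Along the path C6-O7 changes before C3-C2. In the calculation, C6-O7 reaches half of its change at 41% of the stretch of the path in which the bonds change, and C3-C2 reaches half of its change at 65% of that stretch. The path runs in one stage.

Where on the way does the transition state lie? The transition state lies at 59% of the stretch of the path in which the bonds change. Judged by how far the bond changes have come at the transition state, 59% on average (under 40% early, over 60% late), the transition state is central; the per cent of the stretch says where it lies on the way, which is another measure.

Which of the two ring bonds has moved on by that point? At the transition state, C3-C2 is less advanced than C6-O7.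

How high does that point stand? The climb comes out as a barrier in electronic energy above the minimum at the reactant end of the path at B3LYP-D3(BJ)/def2-SVP in the gas phase that comes to 39.4 kcal/mol. Beside it stands a barrier in electronic energy above the minimum at the reactant end of the path at ωB97M-V/def2-TZVP//B3LYP-D3(BJ)/def2-SVP in the gas phase that comes to 47.1 kcal/mol.

Then the eye goes back to C3-C2 and C6-O7. 73% into the stretch of the path in which the bonds change, the electronic energy at B3LYP-D3(BJ)/def2-SVP in the gas phase stands at 33.3 kcal/mol above the minimum at the reactant end of the path; C3-C2 is 1.90 Å long (bond order 0.33), C6-O7 is 2.28 Å long (0.04). At 73% of that stretch the path is not yet at its end: the energy there lies 48.4 kcal/mol above the minimum at the product end of the path. The calculation finds a reaction energy of -15.1 kcal/mol in electronic energy between the minima at the two ends of the path at B3LYP-D3(BJ)/def2-SVP in the gas phase.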